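`COC(=O)O[C:2]1=[C:5](OC)[CH2:6][C:9](=O)[O:8][CH2:1]1`

The bonds to be made and broken all sit between the labelled atoms C1, C2, C5, C6, O8 and C9 of this reaction: `COC(=O)O[C:2]1=[C:5](OC)[CH2:6][C:9](=O)[O:8][CH2:1]1>>COC(=O)O[C:2]([C:5](OC)=[CH2:6])=[CH2:1].O=[C:9]=[O:8]`. The step drawn here, read from left to right, is a retro-hetero-Diels-Alder loss of carbon dioxide from a 3,6-dihydro-2-pyranone to a diene. What are you looking at on the left? The reactant is a six-membered ring, and you walk round it from C1 to C2, C5, C6, C9, O8 and back to C1. C1 is a methylene carbon bonded to the ring oxygen O8. C2 and C5 share the ring's carbon-carbon double bond. C2 bears an oxygen that leads on to a methyl carbonate group, and C5 bears a methoxy group. C6 is another methylene carbon, standing between C5 and the carbonyl carbon C9. C9 carries a carbonyl oxygen outside the ring and is bonded to O8, and that is the ring's ester link. Which bonds have to break? C6-C9 breaks, and C1-O8 breaks. Is anything made? No new bond joins two atoms that were unbonded in the reactant, and no hydrogen moves. The other changes are changes of bond order. O8-C9 rises to a double bond, and C9 then carries two double bonds to oxygen, as carbon dioxide. C6-C5 rises to a double bond, C2-C1 rises to a double bond, and C5-C2 drops to a single bond. What is new in the organic product? It has no ring: it is an open diene with C1 and C6 as its two methylene ends, each with two hydrogens, and the methyl carbonate oxygen and the methoxy group stay on C2 and C5. Gas phase, electronic energies, barriers from the reactant at its lowest located minimum; the geometries come from B3LYP-D3(BJ)/def2-SVP. At B3LYP/def2-SVP this step's barrier is 34.2 kcal/mol, at B3LYP-D3(BJ)/def2-SVP 32.4 kcal/mol: a move by -1.8 kcal/mol. In its class, 476 steps computed alike, the same change comes to -1.0 kcal/mol in the median and to between -1.7 kcal/mol and -0.1 kcal/mol in eight of ten: this step lies under the lower end of that span. In eight of ten or more of these steps the class's median, added to the barrier at B3LYP/def2-SVP, gave the barrier at B3LYP-D3(BJ)/def2-SVP to within 0.9 kcal/mol: on a next step of the class computed alike allow for that much. For this step the sum is 33.2 kcal/mol and the barrier at B3LYP-D3(BJ)/def2-SVP 32.4 kcal/mol: 0.8 kcal/mol apart, within the allowance.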